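`c1ccc([N+:5](=[CH2:2])[O-:9])cc1.COC(=O)C[C:4]#[CH:1]`

If I swap the ethyl group on N5 for a phenyl group, what happens to the barrier of this ring closure?

Here is the phenyl member as drawn: `c1ccc([N+:5](=[CH2:2])[O-:9])cc1.COC(=O)C[C:4]#[CH:1]>>COC(=O)C[C:4]1=[CH:1][O:9][N:5](c2ccccc2)[CH2:2]1`. The ethyl member is the same reaction with the other group on nitrogen: `CC[N+:5](=[CH2:2])[O-:9].COC(=O)C[C:4]#[CH:1]>>CC[N:5]1[CH2:2][C:4](CC(=O)OC)=[CH:1][O:9]1`. Both start from the same alkyne, `[CH:1]#[C:4]CC(=O)OC`, with its ester side chain on C4 and a hydrogen on C1.

Look at what the drawings demand. C2, the methylene end of the first molecule, has to bond to C4, and O9 has to bond to C1. C2-C4 forms, O9-C1 forms, C1-C4 drops from a triple to a double bond, and C2-N5 drops to a single bond. The product carries a ring of five atoms: C2, C4, C1, O9 and N5.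

The group I changed sits on N5. That atom forms neither new bond, yet it is joined directly to C2 and to O9, the two atoms of this molecule that do. So the swap stands right next to both reacting ends.

That leaves three things to ask. Does the barrier move, and which way? Does the change reach C2-C4 and O9-C1 differently? And does the end of the step shift as well?

For the numbers that come now, here the level is ωB97M-V/def2-TZVP//B3LYP-D3(BJ)/def2-SVP in the gas phase, energies are told in electronic energy and a barrier is measured from the separated molecules, save where something else is named. Taking the barrier, going from the ethyl member to the phenyl member lowers the barrier in electronic energy above the separated molecules at ωB97M-V/def2-TZVP//B3LYP-D3(BJ)/def2-SVP in the gas phase by 3.3 kcal/mol, from 11.4 kcal/mol to 8.1 kcal/mol.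

Now to the transition state of each member. The bond orders are of Wiberg's kind, in the IAO basis, at B3LYP-D3(BJ)/def2-SVP. I look at C2-C4 and then at O9-C1: C2 and O9 are the two neighbours of the changed nitrogen, and each is taking on a new bond. How far has each bond come in the phenyl member, and how far in the ethyl member? Side by side, the two members are about the same in the mean share of their change in bond order that the two forming bonds have made, the share of its change in bond order that C2-C4 has made, the share of its change in bond order that O9-C1 has made and the synchronicity, all at the transition state. For the ethyl member on its own, at the transition state of the ethyl member, C2-C4 and O9-C1 are about equally far along. Placed on the path from reactants to product, the transition state is early in both members.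

Now the other end of the step, the finished ring of each member. In the calculation, the reaction energy in electronic energy between the separate, relaxed molecules of the two sides at ωB97M-V/def2-TZVP//B3LYP-D3(BJ)/def2-SVP in the gas phase for the ethyl member, -52.0 kcal/mol, is higher than that for the phenyl member, -54.2 kcal/mol.

A second pair of barriers comes from the method behind the geometries: the barrier in electronic energy above the separated molecules at B3LYP-D3(BJ)/def2-SVP in the gas phase for the ethyl member, 5.9 kcal/mol, is higher than that for the phenyl member, 2.4 kcal/mol.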